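`FC(F)(F)[C:10]([CH:4]=[C:6]=[O:1])=[O:5].C1C[C:2](=[O:8])C1>>FC(F)(F)[C:10]1=[CH:4][C:6](=[O:1])[O:8][C:2]2(CCC2)[O:5]1`

`CCC(=O)[C:10](=[O:5])[CH:4]=[C:6]=[O:1].C1C[C:2](=[O:8])C1>>CCC(=O)[C:10]1=[CH:4][C:6](=[O:1])[O:8][C:2]2(CCC2)[O:5]1`

The two reactions shown share their class: either one, taken from left to right as drawn, is a [4+2] cycloaddition of an alpha-oxoketene with a carbonyl compound to a 1,3-dioxin-4-one.

Single change between the two structures: the trifluoromethyl member has a trifluoromethyl group on C10, and the propanoyl member has a propanoyl group there. Left-hand side, for both members: two separate molecules. One is the alpha-oxoketene, where C10 is a ketone carbon double-bonded to O5 and joined through C4 to the ketene carbon C6, which ends in O1. The other is cyclobutanone, its carbonyl carbon C2 double-bonded to O8. Right-hand side: one molecule. It has a six-membered ring holding two oxygens, and a four-membered carbon ring shares one atom with it. That shared atom is C2. Two bonds form: O5-C2 and C6-O8. Nothing breaks outright; no two bonded atoms end up apart. O5-C10 drops to a single bond, C2-O8 drops to a single bond, and C4-C6 drops to a single bond. C10-C4 rises to a double bond. Position of the changed group, left-hand side: directly on C10, an atom whose bonds change, as a substituent of the ketone carbon. Right-hand side: still directly on C10, now a ring carbon between O5 and C4.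

Structures are not part of the comparison: reactants and products are the gas-phase ones in both media; one definition serves both members: right-hand side less left-hand side, taken between the separate, relaxed molecules of the two sides; the reaction energies compared are electronic ones, from the single level B3LYP-D3(BJ)/def2-SVP; which member has the lower, that is the more negative, reaction energy is said only for differences above 1.0 kcal/mol.

For the reaction energy in the gas phase the calculation returns -29.9 kcal/mol for the trifluoromethyl member and -25.3 kcal/mol for the propanoyl member: the trifluoromethyl member is lower in reaction energy by 4.6 kcal/mol.

In a conductor-like polarizable continuum model of toluene, -28.4 kcal/mol is computed as the reaction energy of the trifluoromethyl member, -24.5 kcal/mol as that of the propanoyl member; the trifluoromethyl member's reaction energy is the lower of the two, by 3.9 kcal/mol.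

Run the propanoyl member's reaction forwards and the trifluoromethyl member's backwards, on paper: the energy of that exchange is the propanoyl member's reaction energy less the trifluoromethyl member's.

From the gas phase to the conductor-like model of toluene, +1.5 kcal/mol is the shift of the trifluoromethyl member's reaction energy and +0.8 kcal/mol that of the propanoyl member's; the difference reads +4.6 kcal/mol in the gas phase and +3.9 kcal/mol in the conductor-like model of toluene and so changes by 0.7 kcal/mol.

From 468 reactions of this class 824 pairs were formed and counted: the median sizes are 0.9 kcal/mol for the shift of a reaction energy and 0.3 kcal/mol for the change of a difference; in eight pairs out of ten the change stays at 0.6 kcal/mol or less; for the 551 pairs that can be ranked in the gas phase, the ranking in the conductor-like model of toluene is the same in 524, reversed in none and too close to call in 27; this pair is part of that count.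

In the case of one more pair from this class, carry the difference in the gas phase over unchanged; eight times out of ten the difference in the conductor-like model of toluene lies within 0.6 kcal/mol of that; the ranking is kept in 524 of 551 ranked pairs; single reaction energies are shifted at least twice as much, 0.9 kcal/mol against 0.3 kcal/mol in the median; the accuracy of the continuum model is not what these counts test.

The rule, applied to this pair, misses by 0.7 kcal/mol, outside the 0.6 kcal/mol allowed; in the gas phase as in the conductor-like model of toluene, the lower reaction energy belongs to the trifluoromethyl member.

How often such an estimate holds was counted on some computed cases of the class; for further cases it may hold less often.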